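Start with the bonds to be made and broken: in `C=C[N:4]=[N+:8]=[N-:7].COc1cccc([C:6]#[CH:5])c1>>C=C[n:4]1[n:8][n:7][c:6](-c2cccc(OC)c2)[cH:5]1` you make N4-C5 and N7-C6, and you break none. Read the left side with me. N4 carries the vinyl group and is joined to N8, and N8 is joined to N7, so the azide chain runs N4, N8, N7, with the formal plus charge on N8 and the formal minus charge on N7. On the other partner, C5 and C6 are the two alkyne carbons: C5 is the terminal one and bears a hydrogen, while C6 bears the aryl ring, which has its methoxy group meta to the alkyne.

Now read the right side. N4, the nitrogen with the vinyl group, is joined to C5, and N7, the terminal nitrogen, is joined to C6, so a ring of five atoms closes: N4, N8, N7, C6, C5. The vinyl group stays on N4, the aryl ring stays on C6, and C5 keeps its hydrogen. C5-C6, a triple bond on the left, and N4-N8 and N8-N7, both double on the left, all become ring bonds. The step drawn here, read from left to right, is a 1,3-dipolar cycloaddition of an azide to an alkyne.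

That gives you the map of the atoms. To follow them along the path, you need two conventions. Unless something else is named, barriers are counted from the complex of the two partners and given in electronic energy, in the gas phase, at B3LYP-D3(BJ)/def2-SVP. By bond order is meant the Wiberg bond order in the IAO basis.

How long are N4-C5 and N7-C6 at a point on the way to the top? In the calculation, 24% into the stretch of the path in which the bonds change, the electronic energy at B3LYP-D3(BJ)/def2-SVP in the gas phase stands at 20.9 kcal/mol above the complex of the two partners; N4-C5 is 2.26 Å long (bond order 0.20), N7-C6 is 2.33 Å long (0.19).

Where does the transition state lie? The transition state lies at 32% of the stretch of the path in which the bonds change.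

And how far have the bond changes come there? Judged by how far the bond changes have come at the transition state, 22% on average (under 40% early, over 60% late), the transition state is early; the per cent of the stretch says where it lies on the way, which is another measure.

How high is the transition state? The climb comes out as a 21.6 kcal/mol barrier above the complex of the two partners, in electronic energy at B3LYP-D3(BJ)/def2-SVP in the gas phase. Beside it stands a 26.1 kcal/mol barrier above the complex of the two partners, in electronic energy at ωB97M-V/def2-TZVP//B3LYP-D3(BJ)/def2-SVP in the gas phase.

What lengths do N4-C5 and N7-C6 have on the other side of the top? 76% into the stretch of the path in which the bonds change, the electronic energy at B3LYP-D3(BJ)/def2-SVP in the gas phase stands at 12.3 kcal/mol below the complex of the two partners; N4-C5 is 1.73 Å long (bond order 0.89), N7-C6 is 1.66 Å long (0.94).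

The point at 76% of that stretch is not the path's end: its energy stands 54.1 kcal/mol above the minimum at the product end of the path. The calculation gives a reaction energy of -66.4 kcal/mol between the minima at the two ends of the path, in electronic energy at B3LYP-D3(BJ)/def2-SVP in the gas phase.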